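What number is "the barrier" of the step below, and how does it change from one kind of energy to the next?

In `O=[C:1]=[C:3](Cl)Cl`, C1 carries the oxygen and is double-bonded to C3, and C3 carries two chlorine atoms. In `C[Si](C)(C)OC[C:8]#[CH:2]`, C2 is the alkyne end with one hydrogen, and C8 carries the methylene group that leads through an oxygen to the trimethylsilyl group. These two molecules give `C[Si](C)(C)OC[C:8]1=[CH:2][C:3](Cl)(Cl)[C:1]1=O`. Two bonds form, C3-C2 and C1-C8. C3-C1 drops to a single bond, and C8-C2, triple in the alkyne, is double in the product. The product holds a four-membered ring.

As drawn, from left to right, this step is a [2+2] cycloaddition of a ketene with an alkyne to a cyclobutenone.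

How high is the saddle point on the way to that ring? And what happens to the figure as each term of the thermochemistry enters?

Throughout, energies are given in electronic energy at ωB97M-V/def2-TZVP//B3LYP-D3(BJ)/def2-SVP in the gas phase and a barrier is counted from the separated molecules, unless something else is named. The bare starting figure for this saddle point is a barrier of 17.0 kcal/mol above the separated molecules, in electronic energy at ωB97M-V/def2-TZVP//B3LYP-D3(BJ)/def2-SVP in the gas phase.

The zero-point term comes next, and the step then has a barrier of 17.5 kcal/mol above the separated molecules, in electronic energy with zero-point energy at ωB97M-V/def2-TZVP//B3LYP-D3(BJ)/def2-SVP in the gas phase. The barrier, counted from the separated molecules, moves by 0.5 kcal/mol when electronic energy with zero-point energy takes the place of electronic energy at B3LYP-D3(BJ)/def2-SVP in the gas phase: the two values count as about the same.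

Enthalpy is the following kind, and here the step has a barrier of 16.9 kcal/mol above the separated molecules, in enthalpy at ωB97M-V/def2-TZVP//B3LYP-D3(BJ)/def2-SVP in the gas phase. The barrier, counted from the separated molecules, moves by 0.1 kcal/mol when enthalpy takes the place of electronic energy at B3LYP-D3(BJ)/def2-SVP in the gas phase: the two values count as about the same.

What of free energy? The harmonic treatment gives a barrier of 31.4 kcal/mol above the separated molecules, in free energy (harmonic, 1 atm) at ωB97M-V/def2-TZVP//B3LYP-D3(BJ)/def2-SVP in the gas phase. Read against the bare electronic figure, the barrier, counted from the separated molecules, rises by 14.4 kcal/mol when free energy (harmonic, 1 atm) takes the place of electronic energy at B3LYP-D3(BJ)/def2-SVP in the gas phase.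

The low modes are the next thing to vary. Treated after Grimme, they give a barrier of 31.9 kcal/mol above the separated molecules, in free energy (low modes after Grimme, 1 atm) at ωB97M-V/def2-TZVP//B3LYP-D3(BJ)/def2-SVP in the gas phase. For this treatment, the barrier, counted from the separated molecules, rises by 14.9 kcal/mol when free energy (low modes after Grimme, 1 atm) takes the place of electronic energy at B3LYP-D3(BJ)/def2-SVP in the gas phase.

The standard state of a free energy for dissolved molecules is a fixed reference concentration of each species, taken in place of a fixed gas pressure. On that footing the harmonic treatment gives a barrier of 29.5 kcal/mol above the separated molecules, in free energy (harmonic, 1 M) at ωB97M-V/def2-TZVP//B3LYP-D3(BJ)/def2-SVP in the gas phase. The Grimme treatment of the low modes gives a barrier of 30.0 kcal/mol above the separated molecules, in free energy (low modes after Grimme, 1 M) at ωB97M-V/def2-TZVP//B3LYP-D3(BJ)/def2-SVP in the gas phase.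

Where does the step lead? The step has a reaction energy of -52.1 kcal/mol between the minima at the two ends of the path, in electronic energy at ωB97M-V/def2-TZVP//B3LYP-D3(BJ)/def2-SVP in the gas phase. The path shows a reaction energy of -51.5 kcal/mol between the minima at the two ends of the path, in electronic energy at B3LYP-D3(BJ)/def2-SVP in the gas phase.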